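A: Start from the drawn structure, `O=[C:5]1[O:1][CH2:9][C@@H:8]1O`. The forecaster thought at once of a cycloreversion of the four-membered lactone ring. The ring holds O1, C5, C8 and C9, and a hydroxyl group sits on C8.

B: What must happen to the ring?

A: C8-C5 breaks and C9-O1 breaks. What is left over gives `C=CO` and `O=C=O`.

B: How did the forecaster picture the transition state?

A: The forecaster reasoned that the orbitals of such a ring could not align well for an evenly timed cleavage. It therefore expected an uneven transition state with some separation of charge. The carbon-oxygen bond should be stretched further than the carbon-carbon bond. The forecaster pictured O1 departing as part of a carboxylate-like fragment, and it thought that the electron pair of the carbon-carbon bond would then move in to make the alkene.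

B: And the height of the barrier?

A: The forecaster argued that release of the ring and the making of carbon dioxide should push the reaction along. It also reasoned that stretching bonds in a rigid ring would be costly. The hydroxyl group was thought to give only weak help, since it could not conjugate directly with the positive charge expected at C9.

B: Where along the path would the saddle point lie?

A: The forecaster judged that a costly climb and a strongly favourable release would balance, so that the saddle point should sit about midway.

B: Then to the optimised geometry. Where does the carbon-carbon bond begin, and where does it stand at the saddle point?

A: The calculation has C8-C5 at 1.54 Å at the reactant end of the path, and then C8-C5 at 1.75 Å at the transition state. On that length, the forecast of 1.85 Å for C8-C5 came out 0.10 Å too long, which counts as a hit.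

B: And the carbon-oxygen bond?

A: The optimised structures show C9-O1 at 1.46 Å at the reactant end of the path and C9-O1 at 2.11 Å at the transition state. The forecast of 2.05 Å for C9-O1 came out 0.06 Å too short, which counts as a hit.

B: Lengths are one gauge. What do the bond orders say?

A: A word on terms: by bond order is meant the Wiberg bond order in the IAO basis, by charge the IAO charge, at B3LYP-D3(BJ)/def2-SVP. By that gauge C8-C5 has made 37% of its change in bond order at the transition state, while C9-O1 has made 72% of its change in bond order.

B: What about the two taken as a pair?

A: Computed for both, on average the two breaking bonds stand at 54% of their change in bond order. As for the place of the saddle point, the blind forecast that the transition state would be central holds: the saddle point is central.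

B: That leaves the energy. By what convention?

A: The convention is this: barriers are counted from the minimum at the reactant end of the path; unless something else is named they are given in electronic energy, in the gas phase, at ωB97M-V/def2-TZVP//B3LYP-D3(BJ)/def2-SVP. The products' side comes with a reaction energy of -18.9 kcal/mol in electronic energy between the minima at the two ends of the path at ωB97M-V/def2-TZVP//B3LYP-D3(BJ)/def2-SVP in the gas phase.

B: And the climb itself?

A: The saddle point stands at a barrier in electronic energy above the minimum at the reactant end of the path at ωB97M-V/def2-TZVP//B3LYP-D3(BJ)/def2-SVP in the gas phase that comes to 42.5 kcal/mol. Concerning the height, the blind forecast of 41.0 kcal/mol for the barrier in electronic energy above the minimum at the reactant end of the path at ωB97M-V/def2-TZVP//B3LYP-D3(BJ)/def2-SVP in the gas phase came out 1.5 kcal/mol too low, which counts as a hit.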